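Look at the groups on and next to the reacting carbons in `COC(=O)[C:8](=[CH2:2])/[CH:7]=[CH:5]/COC/[CH:1]=[CH:4]/Cl>>COC(=O)[C:8]1=[CH:7][C@H:5]2COC[C@H:1]2[C@H:4](Cl)[CH2:2]1`. The ester group sits on C8, an inner carbon of the diene that runs C2, C8, C7, C5. C2, at one end of that diene, is a methylene end with two hydrogens. C7 carries one hydrogen. C5, at the other end, carries one hydrogen and a chain made of a methylene, an oxygen and a methylene. That chain ends on C1, which is doubly bonded to C4. The chlorine sits on C4, and the other substituent there is one hydrogen. The step drawn here, read from left to right, is an intramolecular Diels-Alder reaction.

Two bonds form, C2-C4 and C5-C1. C2-C8 drops to a single bond, C7-C5 drops to a single bond and C4-C1 drops to a single bond, while C8-C7 rises to a double bond. On the right of the drawing the ester group stays on C8, now part of the one alkene left in the molecule, and the chlorine stays on C4. The product has two rings that share one bond: a six-membered carbon ring with the chlorine and the ester group on it, and a five-membered ring that holds the oxygen.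

Energies and bond orders enter the story now. Unless something else is named, an energy here is an electronic energy at B3LYP-D3(BJ)/def2-SVP in the gas phase, and a barrier is counted from the minimum at the reactant end of the path. Likewise, the charges are IAO charges and the bond orders are of Wiberg's kind, in the IAO basis.

The atoms to look at are C2 and C4, then C5 and C1. At 3% of the stretch of the path in which the bonds change the electronic energy at B3LYP-D3(BJ)/def2-SVP in the gas phase is 10.1 kcal/mol above the minimum at the reactant end of the path, with C2-C4 at 2.68 Å (bond order 0.06), C5-C1 at 2.65 Å (0.05).

Where does the transition state lie? The transition state lies at 42% of the stretch of the path in which the bonds change. Judged by how far the bond changes have come, the transition state is early. The path has a single stage. The ring fusion at the saddle point is cis.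

How high is that saddle point? The calculation gives a barrier in electronic energy above the minimum at the reactant end of the path at B3LYP-D3(BJ)/def2-SVP in the gas phase that comes to 19.3 kcal/mol, next to a barrier in electronic energy above the minimum at the reactant end of the path at ωB97M-V/def2-TZVP//B3LYP-D3(BJ)/def2-SVP in the gas phase that comes to 24.2 kcal/mol.

Go on along the path, with the eye again on C2-C4 and C5-C1. At 76% of the stretch of the path in which the bonds change the electronic energy at B3LYP-D3(BJ)/def2-SVP in the gas phase is 1.0 kcal/mol below the minimum at the reactant end of the path, with C2-C4 at 1.80 Å (bond order 0.85), C5-C1 at 2.01 Å (0.73). The point at 76% of that stretch is not the path's end: its energy stands 42.2 kcal/mol above the minimum at the product end of the path. The step as drawn has a reaction energy of -43.2 kcal/mol in electronic energy between the minima at the two ends of the path at B3LYP-D3(BJ)/def2-SVP in the gas phase.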